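Groups at the reacting atoms, read straight off the drawing: `CCN=[C:6]=[N:7]C.C[C:3](=[O:4])[OH:8]>>CC/N=[C:6](/[NH:7]C)[O:4][C:3](C)=[O:8]`. The step drawn here, read from left to right, is an addition of a carboxylic acid to a carbodiimide over a ring of six, giving the O-acylisourea. The carbodiimide `CCN=[C:6]=[N:7]C` has C6 as its central carbon, which carries no hydrogen and is double-bonded to two nitrogens. N7 carries a methyl group; the other nitrogen carries an ethyl group. In the acid `C[C:3](=[O:4])[OH:8]`, C3 bears a methyl group, the carbonyl oxygen O4 and the hydroxyl oxygen O8, and H8 is on O8. H8 passes from O8 to N7: O8-H8 breaks and N7-H8 forms. C6-O4 forms, tying the carbonyl oxygen of the acid to the central carbon of the carbodiimide. N7-C6 drops to a single bond. O4-C3 drops to a single bond, and C3-O8 rises to a double bond. In the product `CC/N=[C:6](/[NH:7]C)[O:4][C:3](C)=[O:8]`, C6 has three neighbours, none of them carbon: N7, O4 and the nitrogen with the ethyl group. Every barrier here is an electronic energy at B3LYP-D3(BJ)/def2-SVP; barriers are heights above the separated molecules; the structures are the gas-phase ones throughout, and a solvent model is laid on them in single-point calculations. In a conductor-like polarizable continuum model of acetonitrile this step's barrier is 3.9 kcal/mol; in the SMD (solvation model based on density) continuum model of acetonitrile it is 4.9 kcal/mol: the change of model shifts the barrier by +1.0 kcal/mol. In the class as counted, 47 steps, this change of model moves the barrier by +0.9 kcal/mol in the median; +0.6 kcal/mol to +1.2 kcal/mol covers eight of ten steps; this step, itself counted, lies within that span. With a further step of the class in view, add 0.9 kcal/mol to its barrier in the conductor-like model of acetonitrile to estimate the one in the SMD model of acetonitrile, the margin being 0.3 kcal/mol, the farthest that the span runs from its median; such a margin leaves each model's own error aside. With this step's own numbers the rule reads 3.9 kcal/mol plus 0.9 kcal/mol, or 4.8 kcal/mol; in the SMD model of acetonitrile the calculation finds 4.9 kcal/mol, a distance of 0.1 kcal/mol, inside the margin; with nothing added the gap would be 1.0 kcal/mol. For steps of this kind the more reliable ωB97M-V/def2-TZVP puts the gas-phase barrier about 6 kcal/mol higher than B3LYP-D3(BJ)/def2-SVP does.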